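Student: How high is the barrier for closing `N/[CH:2]=[C:7](O)/[CH:3]=[N:8]\N` to `N[C@H]1C(O)=CN1N`, and what does the transition state look like?

Tutor: Let me start with what a forecaster made of the two structures before any number was available. The forecaster thought at once of a four-electron ring closure between the two ends of a conjugated chain. It reasoned that the termini would have to twist in the same rotational sense as they approach. The forecaster argued that the amino group on C2, the hydroxy group on C7 and the amino group on N8 all push electron density into the chain. It expected this to polarise the termini and to make the closure somewhat easier than that of a bare chain. Against this the forecaster assumed a heavy cost for a small ring with an internal double bond, and it expected the conjugation of the open chain to be lost as well. The forecaster concluded that the product would lie clearly above the open chain in energy. From this it inferred that the transition state should be late, and that the new bond should already be short there. The barrier was guessed by weighing the inherent cost of such a closure, the energy of the product and the relief from the three groups.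

Now the drawn structures themselves. The chain runs from C2 through C7 and C3 to N8. C2-N8 forms, and the product holds a ring of four atoms. In the drawing C7-C2 drops to a single bond, C7-C3 rises to a double bond, and C3-N8 drops to a single bond. At the saddle point the reacting atoms form a ring of four atoms as well.

The natural thing to ask next is how close the two ends have come. The optimised saddle point has a C2-N8 distance of 2.19 Å at the transition state, against a C2-N8 distance of 1.56 Å at the product end of the path. On that separation, the blind forecast of 2.02 Å for C2-N8 at the transition state came out 0.17 Å too short. The saddle point carries a single imaginary frequency of 481i cm-1, and the path runs in one stage.

How far have the bonds changed at that geometry? A word on definitions: bond orders are Wiberg bond orders in the IAO basis and charges are IAO charges, at B3LYP-D3(BJ)/def2-SVP. The calculation finds a bond order of 0.44 for C2-N8 at the transition state. Along the rest of the chain it has a bond order of 1.17 for C7-C2, a bond order of 1.58 for C7-C3 and a bond order of 1.21 for C3-N8. Expressed as progress, C2-N8 has made 46% of its change in bond order. Regarding the position along the path, the blind forecast that the transition state would be late does not hold: the saddle point is central.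

That leaves the energies, and here a convention is needed: energies are given in electronic energy at M06-2X/def2-TZVP//B3LYP-D3(BJ)/def2-SVP in the gas phase, unless something else is named, and a barrier is counted from the minimum at the reactant end of the path. Between the open chain and the ring the computation gives a reaction energy in electronic energy between the minima at the two ends of the path at M06-2X/def2-TZVP//B3LYP-D3(BJ)/def2-SVP in the gas phase that comes to 25.9 kcal/mol. The climb to the saddle point is a barrier in electronic energy above the minimum at the reactant end of the path at M06-2X/def2-TZVP//B3LYP-D3(BJ)/def2-SVP in the gas phase that comes to 57.0 kcal/mol. The blind forecast of 42.0 kcal/mol for the barrier in electronic energy above the minimum at the reactant end of the path at M06-2X/def2-TZVP//B3LYP-D3(BJ)/def2-SVP in the gas phase came out 15.0 kcal/mol too low.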